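`C[C:5](=[O:6])[CH:10]=[C:4]=[O:9].CC(C)[C:7]#[CH:1]>>CC(C)[c:7]1[c:4](=[O:9])[cH:10][c:5](C)[o:6][cH:1]1`

`C[C:5](=[O:6])[CH:10]=[C:4]=[O:9].FC(F)(F)[C:7]#[CH:1]>>C[c:5]1[o:6][cH:1][c:7](C(F)(F)F)[c:4](=[O:9])[cH:10]1`

The two reactions shown share their class: either one, taken from left to right as drawn, is a [4+2] cycloaddition of an alpha-oxoketene with an alkyne to a 4H-pyran-4-one.

Same in the isopropyl member and the trifluoromethyl member: the left-hand side holds the same alpha-oxoketene, a chain with C5 carrying a methyl group and O6, then C10, then C4 with O9. Beside it stands a second, separate molecule, a terminal alkyne with C1 as its end carbon and C7 as its inner carbon. The right-hand side of each reaction is one molecule, built on a six-membered ring with one oxygen in the ring and one carbonyl group on it. The bond changes are common to both members. New on the right-hand side: O6-C1 and C4-C7, which close the ring. No bond is lost outright. C5-C10 rises to a double bond, O6-C5 drops to a single bond, C10-C4 drops to a single bond, and C1-C7 drops to a double bond. The one changed group is the isopropyl group in the isopropyl member and the trifluoromethyl group in the trifluoromethyl member. On the left-hand side it sits on C7, directly on an atom whose bonds change. On the right-hand side it is on C7 again, now a ring carbon bonded to C1 and C4.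

The reaction energies compared come from the single level B3LYP-D3(BJ)/def2-SVP, for the gas phase; which member has the lower, that is the more negative, reaction energy is said only for differences above 1.0 kcal/mol; neither kind of energy has structures of its own: structures and harmonic frequencies are those of B3LYP-D3(BJ)/def2-SVP; a reaction energy is, for both members, the difference between the separate, relaxed molecules of the two sides, left-hand side subtracted from right-hand side; free energy is meant at 298.15 K, with each molecule as an ideal gas at 1 atm; a product that is one molecule has less free motion than the two reactants had, and only the free energy counts that loss of entropy.

The isopropyl member has a reaction energy of -64.0 kcal/mol in electronic energy, the trifluoromethyl member one of -68.6 kcal/mol: a difference of 4.6 kcal/mol, and the trifluoromethyl member lies lower.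

In free energy the isopropyl member shows a reaction energy of -43.7 kcal/mol, the trifluoromethyl member one of -49.2 kcal/mol: the trifluoromethyl member is lower in reaction energy by 5.5 kcal/mol.

The difference, the trifluoromethyl member's reaction energy less the isopropyl member's, is what a formal exchange would cost or give: the trifluoromethyl member's reaction forwards together with the isopropyl member's backwards.

As the kind of energy changes, the isopropyl member's reaction energy shifts by +20.3 kcal/mol, the trifluoromethyl member's by +19.4 kcal/mol; the difference between the two changes by 0.9 kcal/mol, from -4.6 kcal/mol to -5.5 kcal/mol.

Within the class (333 counted pairs from 229 reactions), this change of the kind of energy shifts a reaction energy by 18.8 kcal/mol and the difference within a pair by 0.5 kcal/mol, median sizes; in eight pairs out of ten the difference changes by at most 1.1 kcal/mol; ranking is possible in electronic energy for 217 pairs: in free energy the ranking comes out the same in 201, opposite in none, too close to call in 16; this pair is part of that count.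

If the pair is a new one of this class, no correction is applied: the difference in electronic energy is taken over in free energy, and eight times out of ten that misses by 1.1 kcal/mol or less; the lower member stays the lower in 201 of 217 pairs that can be ranked; for a single reaction energy the median shift is 18.8 kcal/mol, two times the difference's 0.5 kcal/mol or more; the accuracy of the harmonic treatment is not what these counts test.

Carried over unchanged, this pair's difference would be off by 0.9 kcal/mol, within the 1.1 kcal/mol allowed; the trifluoromethyl member stays the lower member, in electronic energy and in free energy.

How often such an estimate holds was counted on some computed cases of the class; for further cases it may hold less often.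

B3LYP-D3(BJ)/def2-SVP puts the electronic reaction energies too low: on the same geometries ωB97M-V/def2-TZVP gives -56.8 kcal/mol for the isopropyl member and -61.8 kcal/mol for the trifluoromethyl member.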